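Start with me at the reactant end of the path, where every bond is still as drawn. You have two partners. One is the alkoxide `CC(C)[O-:7]`, whose oxygen O7 carries the formal negative charge. The other is the epoxide `C=C[C@H]1[CH2:9][O:2]1`, a three-membered ring made of the oxygen O2, the methylene carbon C9 and a stereocentre that bears a vinyl group. The product is `C=C[C@@H]([CH2:9][O:7]C(C)C)[O-:2]`.

What has to happen to get from one drawing to the other? Compare them atom by atom. O7-C9 forms, which ties the isopropoxy group to the methylene carbon. C9-O2 breaks, which opens the ring and leaves the formal negative charge on O2. The stereocentre keeps all of its bonds, and the vinyl group is untouched. Two bonds change at one carbon, and that is the whole bookkeeping.

Now the open questions. How high is the climb? Where on the path does the transition state lie? How do the two bonds stand at different points along the way? And does the path run through in one go or pause somewhere?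

Before you look at any figure, two conventions. On the bonds, by bond order is meant the Wiberg bond order in the IAO basis, by charge the IAO charge. On the energies, what follows is electronic energy at B3LYP-D3(BJ)/ma-def2-SVP (with p functions on hydrogen) in a conductor-like polarizable continuum model of methanol wherever nothing else is named, with each barrier counted from the complex of the two partners; the geometries were optimised in that medium too.

Take the last question at once: in the calculation, the path has a single stage. There is no intermediate to look for, and you can walk the path from end to end.

Stop at a point on the way up and look at C9, with O7 on one side and O2 on the other. How long are the two contacts there, and what does the energy say? The computed path shows that at 25% of the stretch of the path in which the bonds change the electronic energy at B3LYP-D3(BJ)/ma-def2-SVP (with p functions on hydrogen) in a conductor-like polarizable continuum model of methanol is 9.4 kcal/mol above the complex of the two partners, with O7-C9 at 2.30 Å (bond order 0.12), C9-O2 at 1.59 Å (0.77).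

Where is the top? According to the calculation, the transition state lies at 42% of the stretch of the path in which the bonds change, and judged by how far the bond changes have come, the transition state is early.

How tall is it? The path's own level gives a barrier of 12.5 kcal/mol in electronic energy above the complex of the two partners at B3LYP-D3(BJ)/ma-def2-SVP (with p functions on hydrogen) in a conductor-like polarizable continuum model of methanol. A single-point energy on the same geometries yields a barrier of 13.1 kcal/mol in electronic energy above the complex of the two partners at ωB97M-V/def2-TZVP//B3LYP-D3(BJ)/ma-def2-SVP (with p functions on hydrogen) in a conductor-like polarizable continuum model of methanol.

You will also want to know where each bond passes its own midpoint. For the ring bond, C9-O2 is half changed at 49% of the stretch of the path in which the bonds change. For the incoming oxygen, O7-C9 is half changed at 58% of that stretch.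

Now walk on past the top and keep your eyes on the same three atoms. Read the two lengths and the two bond orders again, and set them yourself against those of the stop on the way up. Look too at where the energy stands relative to the complex you started from. On this side of the path, at 75% of the stretch of the path in which the bonds change the electronic energy at B3LYP-D3(BJ)/ma-def2-SVP (with p functions on hydrogen) in a conductor-like polarizable continuum model of methanol is 0.9 kcal/mol below the complex of the two partners, with O7-C9 at 1.81 Å (bond order 0.68), C9-O2 at 2.08 Å (0.22).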